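Student: How close can someone get to the barrier and the transition state of this ring closure from the drawing alone?

Let us begin with what the forecaster could see. It had the open-chain reactant `C/[CH:9]=[C:3](/C)[C:6](O)=[CH2:2]` and the product `C[CH:9]1[CH2:2][C:6](O)=[C:3]1C`, the list of bonds that change, the level of theory and the medium. It had no energy, no distance and no bond order from the calculation.

The drawings themselves say this. C9 and C2 are the two ends of a chain of four carbon atoms, C9, C3, C6 and C2. C9-C2 forms, so a ring of four atoms closes. C6-C2 drops to a single bond. C3-C9 drops to a single bond. C6-C3 rises to a double bond. C6 bears the hydroxy group, while C3 and C9 each bear a methyl group.

From these structures the forecaster reasoned that the substituents would change the barrier only slightly. It thought the hydroxy group, standing on an inner carbon of the chain, could not supply a strong electronic push. The forecaster held that the energy balance would govern the step, and it expected the small ring to cost a good deal against the open conjugated chain. The forecaster concluded that the closure should run markedly upward in energy. The forecaster inferred that the transition state should therefore lie toward the product side, and that the new bond should be developed there but still longer than in the product. For the barrier the forecaster pictured the cost of twisting the chain ends plus the cost of building the ring, and it expected the alkyl and hydroxy groups to take away only a trifle.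

Now to the calculation, geometry before energy. At the saddle point it gives a C9-C2 distance of 2.21 Å at the transition state, and the closed ring shows a C9-C2 distance of 1.57 Å at the product end of the path. A word on terms: by bond order is meant the Wiberg bond order in the IAO basis, by charge the IAO charge, at B3LYP-D3(BJ)/def2-SVP. The calculation finds a C9-C2 bond order of 0.56 at the transition state, and C9-C2 has covered 55% of the way to its product bond order. Along the chain it gives a C6-C2 bond order of 1.33, a C6-C3 bond order of 1.45 and a C3-C9 bond order of 1.32. As for the course of the path, the path has a single stage.

For the energies, barriers are counted from the minimum at the reactant end of the path; unless something else is named they are given in electronic energy, in the gas phase, at ωB97M-V/def2-TZVP//B3LYP-D3(BJ)/def2-SVP. The calculation gives a barrier of 46.1 kcal/mol in electronic energy above the minimum at the reactant end of the path at ωB97M-V/def2-TZVP//B3LYP-D3(BJ)/def2-SVP in the gas phase. For the balance between the two ends it gives a reaction energy of 4.3 kcal/mol in electronic energy between the minima at the two ends of the path at ωB97M-V/def2-TZVP//B3LYP-D3(BJ)/def2-SVP in the gas phase.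

That leaves the guesses, one by one. On the length of the new bond: the blind forecast of 2.15 Å for C9-C2 at the transition state came out 0.06 Å too short, which counts as a hit. On where the saddle point lies along the path: the blind forecast that the transition state would be late does not hold: this is a central transition state. On the height of the climb: the blind forecast of 42.0 kcal/mol for the barrier in electronic energy above the minimum at the reactant end of the path at ωB97M-V/def2-TZVP//B3LYP-D3(BJ)/def2-SVP in the gas phase came out 4.1 kcal/mol too low.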